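Bonds to make and break in `O=C1CC[N+:8](=[CH2:7])[N-:2]1.CO[CH:6]=[CH2:3]>>CO[C@H:6]1[N:2]2C(=O)CC[N:8]2[CH2:7][CH2:3]1`: C7-C3 forms, N2-C6 forms, C7-N8 drops to a single bond, C3-C6 drops to a single bond, and nothing breaks outright. The step drawn here, read from left to right, is a 1,3-dipolar cycloaddition of an azomethine imine to an alkene.

The azomethine imine is `[CH2:7]=[N+:8]1CCC(=O)[N-:2]1`, a five-membered ring of N2, N8, a carbonyl carbon and two methylene carbons. The carbonyl carbon is bonded to N2, and the two methylene carbons link it to N8. N8 carries the positive formal charge and an exocyclic double bond to the methylene carbon C7. N2, bonded directly to N8, carries the negative formal charge. The alkene is `[CH2:3]=[CH:6]OC`: C3 is its unsubstituted methylene end, and C6 bears one hydrogen and the methoxy group. The product is `CO[C@@H:6]1[CH2:3][CH2:7][N:8]2CCC(=O)[N:2]12`. Its new five-membered ring runs through N2, N8, C7, C3 and C6 and shares both nitrogens with the old ring. Both formal charges are gone, and C6 is now a stereocentre carrying methoxy, hydrogen, C3 and N2.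

Barriers from the separated molecules, in electronic energy, in the gas phase, on geometries optimised at B3LYP-D3(BJ)/def2-SVP. This step's numbers are for its endo transition state, which lies above the exo one. From M06-2X/def2-TZVP to ωB97M-V/def2-TZVP this step's barrier goes from 11.1 kcal/mol to 9.7 kcal/mol: by -1.4 kcal/mol. In its class 339 steps are computed alike, median move -0.7 kcal/mol; the middle eight tenths reach from -1.2 kcal/mol to -0.1 kcal/mol: this step lies under the lower end of that span. The class's median added to the barrier at M06-2X/def2-TZVP estimates the barrier at ωB97M-V/def2-TZVP for a next step computed alike, 0.6 kcal/mol being the allowance: eight of ten or more of the steps counted came within the allowance. Left as it stands, this step's 11.1 kcal/mol at M06-2X/def2-TZVP lies 1.4 kcal/mol from its barrier at ωB97M-V/def2-TZVP; counting the median in, the sum is 10.4 kcal/mol, the distance 0.7 kcal/mol: outside the allowance. This step is itself among the 339 steps counted.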